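Start with what you can read straight off the drawings. One partner is `COC(=O)[N:1]=[N+:7]=[N-:8]`: N1 carries the ester group, N7 sits in the middle of the three-nitrogen chain, and N8 is the bare terminal nitrogen. The other partner is `COB(OC)[CH:6]=[CH2:9]`: C6 bears the boron atom with its two methoxy groups, and C9 is a plain methylene end.

Which atoms can join? Each end of the nitrogen chain must find one alkene carbon, so a five-membered ring closes whichever way round the partners meet. That leaves you two pairings. In the path named substituted carbon at substituted nitrogen, drawn as `COC(=O)[N:1]=[N+:7]=[N-:8].COB(OC)[CH:6]=[CH2:9]>>COB(OC)[C@@H:6]1[N:1](C(=O)OC)[N:7]=[N:8][CH2:9]1`, N1-C6 forms and N8-C9 forms, and the boron-bearing carbon ends up bonded to the ester-bearing nitrogen. In the path named substituted carbon at terminal nitrogen, drawn as `COC(=O)[N:1]=[N+:7]=[N-:8].COB(OC)[CH:6]=[CH2:9]>>COB(OC)[C@@H:6]1[N:8]=[N:7][N:1](C(=O)OC)[CH2:9]1`, N1-C9 forms and N8-C6 forms, and the boron-bearing carbon ends up bonded to the terminal nitrogen. In each of them C6-C9 drops to a single bond, and N1-N7 drops to a single bond.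

What would you forecast from these drawings alone? The forecaster reasoned that C6 would carry negative charge well because the empty orbital on boron would accept it. The forecaster thought that N1 would be the nucleophilic end of the azide and N8 the electrophilic end. The forecaster reasoned that pairing N1 with C9 would put the charge on C6 next to boron, and that N8 would then close onto C6. The forecaster judged that the other pairing would leave charge on C9 with nothing to stabilise it, and that the boryl and ester groups would interfere on adjacent ring atoms. The forecaster expected that the substituted carbon at terminal nitrogen path would have the lower barrier.

The level is ωB97M-V/def2-TZVP//B3LYP-D3(BJ)/def2-SVP in the gas phase, the energies are given in electronic energy and a barrier is counted from the separated molecules, unless something else is named. The blind forecast that the substituted carbon at terminal nitrogen path would have the lower barrier does not hold: the barrier in electronic energy above the separated molecules at ωB97M-V/def2-TZVP//B3LYP-D3(BJ)/def2-SVP in the gas phase on the substituted carbon at terminal nitrogen path, 16.2 kcal/mol, and that on the substituted carbon at substituted nitrogen path, 17.0 kcal/mol, are about the same.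

What do the two saddle points look like? By bond order is meant the Wiberg bond order in the IAO basis, at B3LYP-D3(BJ)/def2-SVP. At the saddle point that joins C6 to N1, N1-C6 has made 29% of its change in bond order at the transition state of the substituted carbon at substituted nitrogen path, and N8-C9 has made 41% of its change in bond order. The other saddle point joins C6 to N8: N1-C9 has made 34% of its change in bond order at the transition state of the substituted carbon at terminal nitrogen path, and N8-C6 has made 32% of its change in bond order.

How far along are the two on average? The mean share of their change in bond order that the two forming bonds have made at the transition state of the substituted carbon at terminal nitrogen path, 33%, and that at the transition state of the substituted carbon at substituted nitrogen path, 35%, are about the same. And how evenly do the two new bonds grow? The synchronicity at the transition state of the substituted carbon at terminal nitrogen path, 0.96, is larger than that at the transition state of the substituted carbon at substituted nitrogen path, 0.82. Where on the path do these saddle points stand? The transition state is early in both paths.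

Back to the heights of the two saddle points: the barrier in electronic energy above the separated molecules at ωB97M-V/def2-TZVP//B3LYP-D3(BJ)/def2-SVP in the gas phase of the substituted carbon at substituted nitrogen path and that of the substituted carbon at terminal nitrogen path lie 0.8 kcal/mol apart, which counts as about the same. The substituted carbon at terminal nitrogen path and the substituted carbon at substituted nitrogen path lie too close to name a winner. And with the method that supplied the geometries? The barrier in electronic energy above the separated molecules at B3LYP-D3(BJ)/def2-SVP in the gas phase on the substituted carbon at terminal nitrogen path, 8.9 kcal/mol, and that on the substituted carbon at substituted nitrogen path, 8.9 kcal/mol, are about the same.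

What about the two rings at the end of the paths? You have `COB(OC)[C@H:6]1[CH2:9][N:8]=[N:7][N:1]1C(=O)OC` on one side and `COB(OC)[C@H:6]1[CH2:9][N:1](C(=O)OC)[N:7]=[N:8]1` on the other. In each of these products the ring holds three nitrogens and two carbons, and the double bond sits between N7 and N8. The reaction energy in electronic energy between the separate, relaxed molecules of the two sides at ωB97M-V/def2-TZVP//B3LYP-D3(BJ)/def2-SVP in the gas phase on the substituted carbon at terminal nitrogen path, -31.1 kcal/mol, is higher than that on the substituted carbon at substituted nitrogen path, -32.2 kcal/mol.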